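The forecaster reasoned from `COC(=O)[N-:6][N+:9](C)=[CH2:1].C/[CH:8]=[CH:5]\C=O>>COC(=O)[N:6]1[N:9](C)[CH2:1][C@H:8](C)[C@@H:5]1C=O` that the formyl group on C5 would polarise the C8-C5 double bond. As drawn, from left to right, this step is a 1,3-dipolar cycloaddition of an azomethine imine to an alkene. Partner A is `[CH2:1]=[N+:9](C)[N-:6]C(=O)OC`, which bears C1, N6 and N9, and partner B is `C/[CH:8]=[CH:5]\C=O`, which bears C5 and C8.

What has to change can be read off the drawing. Two bonds form, C1-C8 and N6-C5. C1-N9 drops to a single bond, and C8-C5 drops to a single bond. The product holds a five-membered ring. Partner A carries a formal negative charge on N6 and a formal positive charge on N9. The ester group stands on N6, methyl groups stand on N9 and C8, and the formyl group stands on C5.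

Where should the two molecules take hold most firmly? The forecaster reasoned that C8 would be the electrophilic site of the alkene. It mistook C1 for the most nucleophilic end of the dipole, which in an azomethine imine is the terminal nitrogen, here N6. The ester group on N6 should dampen the nucleophilicity of that nitrogen. The forecaster concluded that C1-C8 should run further ahead than N6-C5 at the saddle point. The methyl group on C8 should keep that bond from becoming very short.

How long should the forming bonds be? The forecaster expected both to be still long at the transition state.

How high should the barrier stand? The forecaster judged that the methyl group on C8 and the ester group on N6 would raise it somewhat.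

Where on the path should the saddle point lie? The forecaster inferred that a strongly exothermic ring closure would reach its saddle point with both bonds still long. The transition state should therefore lie early.

The lengths come first. The optimised saddle point has a single imaginary frequency of 306i cm-1. Between the two carbons the calculation places C1-C8 at 2.12 Å at the transition state. The forecast of 2.20 Å for C1-C8 is 0.08 Å longer than the calculated value and counts as a hit. At the nitrogen end stands N6-C5 at 2.39 Å. The forecast of 2.45 Å for N6-C5 is 0.06 Å longer than the calculated value and counts as a hit. The path ends with C1-C8 at 1.54 Å at the product end of the path and N6-C5 at 1.46 Å. Of the stretching of the two forming bonds in the imaginary mode, C1-C8 makes up 86%.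

Which pair of frontier orbitals lies closer? The gap from the HOMO of partner B to the LUMO of partner A at B3LYP-D3(BJ)/def2-SVP, 5.3 eV, is larger than the gap from the HOMO of partner A to the LUMO of partner B at B3LYP-D3(BJ)/def2-SVP, 4.2 eV.

Next comes the height of the climb. Here the level is ωB97M-V/def2-TZVP//B3LYP-D3(BJ)/def2-SVP in the gas phase, energies are told in electronic energy and a barrier is measured from the separated molecules, save where something else is named. The path computed for this step runs through the exo saddle point. The step as a whole comes to a -50.5 kcal/mol reaction energy at ωB97M-V/def2-TZVP//B3LYP-D3(BJ)/def2-SVP in the gas phase, in electronic energy, between the separate, relaxed molecules of the two sides. With the saddle point and the minima on both sides kept as optimised at B3LYP-D3(BJ)/def2-SVP, the barrier in electronic energy above the separated molecules in the gas phase comes to 2.7 kcal/mol at M06-2X/6-311+G(d,p), 3.4 kcal/mol at ωB97X-D/6-311+G(d,p), 5.5 kcal/mol at ωB97X-D/def2-TZVP and 4.5 kcal/mol at ωB97M-V/def2-TZVP. The blind forecast of 13.0 kcal/mol for the barrier in electronic energy above the separated molecules at ωB97M-V/def2-TZVP//B3LYP-D3(BJ)/def2-SVP in the gas phase lies 8.5 kcal/mol over the calculated value.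

The bond orders are of Wiberg's kind, in the IAO basis and the charges are IAO charges, at B3LYP-D3(BJ)/def2-SVP. How far have the bonds come by the saddle point? The structure carries a C1-C8 bond order of 0.40 at the transition state and an N6-C5 bond order of 0.21. Of the bonds drawn double, it shows a C1-N9 bond order of 1.36 and a C8-C5 bond order of 1.47. C1-C8 has made 41% of its change in bond order, and N6-C5 has made 22% of its change in bond order. The two forming bonds have made 31% of their change in bond order on average. The balance between the two stands at a synchronicity of 0.70 at the transition state. Across the pair of molecules, partner A has given up 0.06 e of charge at the transition state. The blind forecast that the transition state would be early holds: the saddle point is early.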